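`OC([C@@H](NC(=O)c1[n:4][n:6](-[c:10]2[cH:8]cnc3[c:9]2[cH:11]cc(Cl)c3)[c:7]([cH:3]1)-[c:1]1c(OC(F)(F)F)ccc[cH:5]1)CC(C)C)=O`

The part that moves is the bond N6-C10, the single link between a pyrazole and a quinoline, and the question for this note is how one ring swings past the other about it. Here is the molecule, with the start and the end sharing one drawing. `OC([C@@H](NC(=O)c1[n:4][n:6](-[c:10]2[cH:8]cnc3[c:9]2[cH:11]cc(Cl)c3)[c:7]([cH:3]1)-[c:1]1c(OC(F)(F)F)ccc[cH:5]1)CC(C)C)=O` Around that link, the pyrazole also holds a phenyl ring on C7, with a trifluoromethoxy group on the ring carbon beside C1, and an amide that runs out to a branched amino acid. The quinoline holds a chlorine on its outer ring, and its ring nitrogen sits in the same ring as C8. The two hydrogens to watch are H8 on C8 and H11 on the outer-ring carbon beside C9. No bond forms or breaks: this is a biaryl-type turn through the plane. Of the four atoms beside the axis, N4 is bare, C7 bears an aryl ring, C8 bears a hydrogen and C9 belongs to a fused ring. OrbMol v2 (a neural network potential) supplied the energies and coordinates.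

The forecaster saw both flanks of the moving bond as crowded and chose, as the cheaper of the two flat arrangements, the one pairing the bulky aryl-bearing carbon with the small hydrogen H8 and setting the lone pair of N4 against the peri hydrogen H11. That second contact looked tight but mildly attractive, and it was counted as costing little. The main price, in this reading, was the ipso carbon C1 pressing against H8. The forecaster reckoned that the pyrazole would help, its exterior angles splaying substituents away from the partner ring, and that the aryl ring could stay roughly perpendicular to the pyrazole, showing its face rather than its edge while the trifluoromethoxy group turned away. Bending at N6 and C7, some loss of planarity and a little regained conjugation between the rings were expected to pay back part of the bill. The call was a moderate barrier, with the rings at the start well twisted but short of perpendicular and the aryl ring at C7 leaning slightly over the quinoline face.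

Now the calculation, beginning with the shape of the path. At the transition state C7 faces C8 and N4 faces C9. At the transition state the twist of one ring against the other comes to 5°; it is about 50° before the turn and about 60° after the turn. The guess of 68° for the twist at the start was about 18° too wide. The torsion C7-N6-C10-C9 measures 175° in the transition structure. At the transition state, where C7 meets C8, C1···H8 is down to 2.23 Å. Where N4 passes C9, N4···H11 closes to 2.11 Å at the transition state. The angle N6-C10-C8 reads 119° at the transition state, against 120° before the turn and 120° after the turn. The group joined through C7-C1 turns as well.

The energies come next. The scale is gas-phase electronic energy, from the first minimum, except where stated. The turn meets a 9.9 kcal/mol barrier in electronic energy. The barrier rests on one initial conformer. The guess for the barrier in electronic energy, 10.5 kcal/mol, turned out 0.6 kcal/mol too high. The calculation also gives 10.2 kcal/mol as the free energy of activation at 298 K (Grimme's treatment of low modes). The potential imitates ωB97M-V in def2-TZVPD. Counted from the start, the final form is 2.8 kcal/mol higher in electronic energy. In free energy at 298 K, the end minus the start is 1.7 kcal/mol. That leaves 7.1 kcal/mol in electronic energy for the reverse step. Only this passage was computed, not the one that brings C7 past C9.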